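Which bonds change when this amine borane meets this ketone, and what barrier does the step have?

Look at what sits on the reacting atoms in the reaction as drawn: `[BH3-:7][NH3+:5].c1coc([C:8](C2CC2)=[O:9])n1>>[BH2:7][NH2:5].c1coc([C@H:8](C2CC2)[OH:9])n1`. As drawn, from left to right, this step is a transfer of two hydrogens from an amine borane to a carbonyl group.

In the amine borane `[BH3-:7][NH3+:5]`, B7 and N5 are joined to each other and each carries three hydrogens, with a formal negative charge on boron and a formal positive charge on nitrogen. H7 is one of the hydrogens on B7, and H5 is one of those on N5. In the ketone `[O:9]=[C:8](c1ncco1)C1CC1`, C8 is double-bonded to O9. C8 also carries a cyclopropyl ring and an oxazole ring, and it is attached to the oxazole at the ring carbon between the ring oxygen and the ring nitrogen.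

The B7-H7 bond breaks and the H7-C8 bond forms, so H7 passes from boron to carbon. The H5-N5 bond breaks and the H5-O9 bond forms, so H5 passes from nitrogen to oxygen. The C8-O9 bond drops to a single bond. In `[BH2:7][NH2:5]`, B7 and N5 bear two hydrogens each and the formal charges are gone. In the alcohol `[OH:9][C@H:8](c1ncco1)C1CC1`, C8 bears the former H7 beside its two rings and O9 bears the former H5.

Electronic energies in the gas phase, barriers from the separated molecules; both levels on geometries from B3LYP-D3(BJ)/def2-SVP. Between B3LYP-D3(BJ)/def2-SVP and B3LYP-D3(BJ)/def2-TZVP this step's barrier moves by +4.0 kcal/mol: from 3.0 kcal/mol to 7.0 kcal/mol. Of its class 53 steps are computed alike: for them that move has a median of +3.6 kcal/mol, and eight of ten lie between +3.1 kcal/mol and +4.4 kcal/mol: this step lies inside that span. For a next step computed alike expect the barrier at B3LYP-D3(BJ)/def2-TZVP within 0.8 kcal/mol of its barrier at B3LYP-D3(BJ)/def2-SVP plus the class's median: in the class itself that held for eight of ten or more of the steps. Taken as it is, this step's barrier at B3LYP-D3(BJ)/def2-SVP misses the one at B3LYP-D3(BJ)/def2-TZVP by 4.0 kcal/mol; with the median added it reads 6.6 kcal/mol and misses by 0.4 kcal/mol: within the allowance. This step belongs to the 53 steps counted.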